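A: Here is the step as drawn: `C=C[C@H](O)C#CC#C[C@@H](O)/C=C\CCCCC[CH:6]=[CH2:3].Fc1ccc([C:4]#[N+:7][O-:9])cc1>>C=C[C@H](O)C#CC#C[C@@H](O)/C=C\CCCCC[C@H:6]1[CH2:3][C:4](c2ccc(F)cc2)=[N:7][O:9]1`. The left-hand molecule is a long chain with a terminal alkene. C6 bears the chain and C3 is the methylene end. The right-hand molecule is a nitrile oxide, with the para-fluorophenyl ring on C4 and N7 between C4 and O9.

B: Which bonds form?

A: C3-C4 forms and C6-O9 forms. The product carries a five-membered ring, in which C3-C6 has dropped from a double to a single bond, and C4 and N7 are joined by a double bond and N7 and O9 by a single bond. The two alkyne units and the two hydroxyl groups are drawn the same on both sides. The drawing shows a cycloaddition of a nitrile oxide to a terminal alkene.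

B: What would somebody expect who sees only this?

A: The forecaster had the drawings, the changing bonds, the method and what was asked, but no number. The forecaster reasoned that a nitrile oxide was a reactive high-energy dipole, so the transition state should come early in a strongly exothermic reaction. It expected both forming bonds to remain long. The forecaster expected C3-C4 to carry more of the bonding at the terminal methylene. It expected C6-O9 to remain the longer bond, since O9 must approach the substituted carbon.

B: And the height of the barrier?

A: The forecaster reasoned that the cost of bending the dipole and distorting the alkene would be partly repaid. It expected orbital interaction and dispersion contact between the aryl ring and the chain to do that. It argued that an electronic energy carries no thermal or entropic penalty, and that this should keep the barrier down.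

B: Now the calculation, please.

A: Both energies and geometries were computed with OrbMol v2, which is a neural network potential. The potential approximates ωB97M-V with def2-TZVPD. Energies and geometries both include a correction from a small network taught on like steps at the potential's target DFT level. The zero is the isolated molecules, in gas-phase electronic energy. The step has a barrier that comes to 12.9 kcal/mol. The blind guess of 9.0 kcal/mol for the barrier proved 3.9 kcal/mol too low. One starting conformer underlies the barrier.

B: And the two sides of the equation?

A: They come with an energy change of -51.6 kcal/mol between the separated, relaxed molecules of the two sides.

B: What of the bonds drawn on both sides?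

A: Here GFN2-xTB supplied both the charges and the Wiberg bond orders. The alkene shows a C3-C6 bond order of 1.70 in the transition structure. The nitrile oxide part shows a C4-N7 bond order of 2.06 and an N7-O9 bond order of 1.39. The substrate has given up electron density at the transition state, and the fluorophenyl nitrile oxide has taken up electron density at the saddle point.

B: Now the carbon-carbon side of the new ring.

A: That side has a C3-C4 bond order of 0.26 at the transition state and C3-C4 at 2.20 Å at the saddle point. The guess of 2.25 Å for C3-C4 proved 0.05 Å too long. Opposite it stands C3-C4 at 1.51 Å at the path's product end.

B: And the oxygen side?

A: That side offers C6-O9 at 1.45 Å at the product end of the path. Opposite it stand a C6-O9 bond order of 0.18 at the saddle and C6-O9 at 2.29 Å at the saddle. The guess of 2.45 Å for C6-O9 ended up 0.16 Å too long.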